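Take `C/[N:9]=[N+:2](\C)[N-:1]C(=O)C(F)(F)F.C[C:8](C)=[CH2:6]>>C[N:9]1[N:2](C)[N:1](C(=O)C(F)(F)F)[C:8](C)(C)[CH2:6]1` and ask yourself which bonds have to be made: N9-C6 and N1-C8. As drawn, from left to right, this step is a 1,3-dipolar cycloaddition of an azimine to an alkene.

What do you have on the left? One molecule, `C/[N:9]=[N+:2](\C)[N-:1]C(=O)C(F)(F)F`, is a chain of three nitrogens. At one end stands N9, which carries a methyl group and is drawn with a double bond to N2. N2, in the middle, carries another methyl group and the formal positive charge. At the other end stands N1, with the formal negative charge and a trifluoroacetyl group, bonded through that group's carbonyl carbon. The other molecule is `[CH2:6]=[C:8](C)C`, isobutene. Its C6 is a methylene end, its C8 carries two methyl groups, and a double bond joins the two.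

Which atom meets which? N9 bonds to C6, the methylene end, and N1 bonds to C8, the carbon with the two methyl groups. And what has to be broken outright? Nothing, as drawn: N9-N2 drops to a single bond, and C6-C8 drops to a single bond. N2-N1 is drawn as a single bond on both sides. At the saddle point, the reacting atoms N9, N2, N1, C8 and C6 form a ring of five atoms.

What is new in the product, `C[N:9]1[CH2:6][C:8](C)(C)[N:1](C(=O)C(F)(F)F)[N:2]1C`? You now have a saturated ring of five atoms, three nitrogens in a row and two carbons, and both formal charges are gone. N9 and N2 each bear a methyl group, N1 bears the trifluoroacetyl group, and C8 bears its two methyl groups.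

Geometries from B3LYP-D3(BJ)/def2-SVP; on them electronic energies in the gas phase, barriers from the separated molecules. This step's barrier reads 7.0 kcal/mol at B3LYP-D3(BJ)/def2-SVP and 13.7 kcal/mol at B3LYP-D3(BJ)/def2-TZVP, a move by +6.7 kcal/mol. Eight of ten of the 154 steps of its class computed alike show a move between +4.5 kcal/mol and +7.8 kcal/mol, with a median of +6.4 kcal/mol: this step lies inside that span. A next step of this class computed alike: its barrier at B3LYP-D3(BJ)/def2-SVP plus the class's median, give or take 1.9 kcal/mol, is what to expect at B3LYP-D3(BJ)/def2-TZVP: it held in eight of ten or more of these steps. This step's own sum, 13.4 kcal/mol, misses its barrier at B3LYP-D3(BJ)/def2-TZVP by 0.3 kcal/mol: within the allowance.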